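`[CH-:2]=[NH2+:7].C[CH:4](O)CN`

A methyl group, a hydroxyl group and an aminomethyl group sit on C4, and a nitrogen bearing two hydrogens sits on C2, in the step `[CH-:2]=[NH2+:7].C[CH:4](O)CN>>C[C:4](O)(CN)[CH2:2][NH2:7]`. What is called its class here: steps of two public data sets, computed anew, whose bonds form, break and change in order between the same elements and in the same pattern as this one's.

What are the two molecules? The molecule `[CH-:2]=[NH2+:7]` is a one-carbon unit. Its carbon, C2, carries one hydrogen of its own and a formal negative charge, and it is double-bonded to N7, which carries two hydrogens and a formal positive charge. The molecule `C[CH:4](O)CN` is an amino alcohol, a chain of three carbons. Its middle carbon, C4, bears the hydroxyl group, the methyl group, the aminomethyl group and H4.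

Which bonds change? Two bonds form and one breaks, and all three involve C2 or C4. C4-H4 breaks, C2-H4 forms and C4-C2 forms, so H4 passes from C4 to C2, and C2 takes the place of H4 on C4. C2-N7 drops to a single bond.

Which parts stay as drawn? The methyl group, the hydroxyl group and the aminomethyl group stay on C4, and N7 keeps its two hydrogens.

What does the saddle point contain? At the saddle point three of the four named atoms, C2, C4 and H4, form a ring, and C2-N7 lies outside it.

What is new in the product? In `C[C:4](O)(CN)[CH2:2][NH2:7]`, C4 bears two aminomethyl groups, and the new one is built on C2, which now bears two hydrogens and N7. The product carries no formal charge.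

Counted from the separated molecules: electronic energies, gas phase, geometries from B3LYP-D3(BJ)/def2-SVP throughout.

19.2 kcal/mol at B3LYP/def2-SVP, 13.8 kcal/mol at B3LYP-D3(BJ)/def2-SVP: this step's barrier moves by -5.4 kcal/mol between the two. The class's own record, 48 steps computed alike: a median move of -4.5 kcal/mol, eight of ten from -6.2 kcal/mol to -3.6 kcal/mol: this step lies inside that span. In eight of ten or more of these steps the class's median, added to the barrier at B3LYP/def2-SVP, gave the barrier at B3LYP-D3(BJ)/def2-SVP to within 1.7 kcal/mol: on a next step of the class computed alike allow for that much. For this step the sum is 14.7 kcal/mol and the barrier at B3LYP-D3(BJ)/def2-SVP 13.8 kcal/mol: 0.9 kcal/mol apart, within the allowance; with nothing added the two barriers lie 5.4 kcal/mol apart; this step is one of the 48 steps counted.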